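`COC(=O)O[C:7](/[CH:6]=[N:2]/C)=[N+:8]=[N-:3]>>COC(=O)O[c:7]1[cH:6][n:2](C)[n:3][n:8]1`

`C/[N:2]=[CH:6]/[CH:7]=[N+:8]=[N-:3]>>C[n:2]1[cH:6][cH:7][n:8][n:3]1`

One class holds both reactions shown: taken from left to right as drawn, either one is a ring closure of an alpha-diazoimine to a 1,2,3-triazole.

Same in both, the methoxycarbonyloxy member and the hydrogen member: a five-atom chain N2, C6, C7, N8, N3, with a methyl group on N2. Left-hand side, each time: an open-chain alpha-diazoimine, N2 double-bonded to C6, C6 singly bonded to C7, and C7 carrying the diazo unit, with N8 in the middle bearing a formal plus charge and N3 at the end bearing a formal minus charge. Right-hand side, each time: a neutral five-membered ring of three nitrogens and two carbons, the triazole. New on the right: N2-N3, which joins the two ends of the chain and closes the ring. That is the one bond that forms; nothing breaks, and every connection of the left-hand side is still there. Drawn with alternating bonds, N2-C6 and C7-N8 drop to single bonds and C6-C7 rises to a double bond, and the formal charges on N8 and N3 are gone. The one group changed is on C7: methoxycarbonyloxy, joined through oxygen, in the methoxycarbonyloxy member; hydrogen in the hydrogen member. It is on C7 on both sides, so it sits on an atom whose bonds change, next to C6 and N8, and bonded to neither end of N2-N3.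

Structures are not part of the comparison: reactants and products are the gas-phase ones in both media; either member's reaction energy is a difference between the reactant and the product, each at its lowest located minimum: right-hand side less left-hand side; neither the kind of energy nor the level changes: each number is an electronic reaction energy at B3LYP-D3(BJ)/def2-SVP; lower means further towards the negative; at 1.0 kcal/mol or less apart, two reaction energies are too close to call.

For the reaction energy in the gas phase the calculation returns -31.0 kcal/mol for the methoxycarbonyloxy member and -22.2 kcal/mol for the hydrogen member, so that the methoxycarbonyloxy member lies 8.8 kcal/mol lower.

Taken in a conductor-like polarizable continuum model of toluene, the reaction energy is -32.8 kcal/mol in the methoxycarbonyloxy member's case and -24.5 kcal/mol in the hydrogen member's; the difference comes to 8.3 kcal/mol, and the lower value belongs to the methoxycarbonyloxy member.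

The hydrogen member's reaction energy less the methoxycarbonyloxy member's equals the energy of an exchange on paper, in which the hydrogen member's reaction runs forwards and the methoxycarbonyloxy member's backwards.

On going from the gas phase to the conductor-like model of toluene the reaction energy of the methoxycarbonyloxy member shifts by -1.8 kcal/mol, the one of the hydrogen member by -2.3 kcal/mol; the difference was +8.8 kcal/mol and becomes +8.3 kcal/mol: a change of 0.5 kcal/mol.

Within the class (31 counted pairs from 31 reactions), by size, reaction energies shift by 2.3 kcal/mol in the median and differences change by 0.5 kcal/mol; eight in ten differences change by no more than 0.8 kcal/mol; 23 pairs can be ranked in the gas phase, and in the conductor-like model of toluene the ranking is unchanged in 23, reversed in none and lost, as too close, in none; this pair was itself counted.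

For a pair of the class that was not counted, estimate the difference in the conductor-like model of toluene by the one in the gas phase; eight times out of ten the two lie within 0.8 kcal/mol; the lower member stays the lower in 23 of 23 pairs that can be ranked; one reaction energy alone shifts by 2.3 kcal/mol in the median, at least double the 0.5 kcal/mol of a difference; agreement between the two settings is counted; the accuracy of the continuum model is a separate matter.

This pair's own difference changes by 0.5 kcal/mol between the two settings, within the rule's 0.8 kcal/mol; the methoxycarbonyloxy member stays the lower member, in the gas phase and in the conductor-like model of toluene.

How often such an estimate holds was counted on some computed cases of the class; for further cases it may hold less often.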